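Notes to self, one step to run in my head: `CO[C@@H:5]1[CH:7]=[C:6](c2ccoc2)[C:8]1=O>>CO/[CH:5]=[CH:7]\[C:6](c1ccoc1)=[C:8]=O`.

The forecaster thought of the whole ring taking part, with the ring twisting as C8-C5 stretched and the pi system already partly delocalized at the saddle point. As drawn, from left to right, this step is an electrocyclic ring opening of a cyclobutenone to a vinylketene.

Read the drawing before anything else. The reactant is a four-membered carbocycle with a ketone in the ring and one double bond in the ring. C8 is the carbonyl carbon. C6 carries the furyl ring and is doubly bonded to C7. C5 carries the methoxy group and a hydrogen, and it closes the ring by its bond to C8. C8-C5 breaks. C8-C6 rises to a double bond, which gives the ketene unit. C7-C5 rises to a double bond as well, and C6-C7 drops to a single bond. Across the double bond between C5 and C7, the drawn product has the methoxy group cis to C6.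

Back to the substituents as the forecaster saw them. The forecaster reasoned that the furyl group on C6 would conjugate with the developing ketene and the forming diene. That should bring the barrier down somewhat from that of a bare cyclobutenone. The methoxy group on C5 looked decisive to the forecaster. The forecaster argued that a donating oxygen on the rotating carbon should prefer to swing outward. It inferred from the cis arrangement in the product that the oxygen would have to swing inward here. That sense of rotation was thought to remove the lowering from the donor and to add a repulsive lone-pair interaction. The forecaster concluded that the barrier should sit above that of an unsubstituted cyclobutenone, and that this penalty should outweigh the furyl gain. The forecaster pictured a central transition state, with the breaking bond stretched and the ring halfway to the open chain.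

Now the calculation. The path runs in one stage.

What happens to the breaking bond on the way to the top? The path runs from C8-C5 measuring 1.58 Å at the reactant end of the path to C8-C5 measuring 2.13 Å at the transition state. The forecast of 2.15 Å for C8-C5 is 0.02 Å longer than the calculated value and counts as a hit.

Next, how far the bonding has come. Before reading those values, note that the charges are IAO charges and the bond orders are of Wiberg's kind, in the IAO basis, at B3LYP-D3(BJ)/def2-SVP. C8-C5 has made 56% of its change in bond order at the transition state, with a C8-C5 bond order of 0.40. Around the ring stand a C8-C6 bond order of 1.28, a C7-C5 bond order of 1.29 and a C6-C7 bond order of 1.35. The blind forecast that the transition state would be central holds: the saddle point is central.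

The two carbons of the breaking bond deserve a glance too. The carbonyl carbon goes from 0.35 e on C8 at the reactant end of the path to 0.34 e on C8 at the transition state. The methoxy-bearing carbon goes from 0.04 e on C5 at the reactant end of the path to 0.00 e on C5 at the transition state.

On to energies, where unless something else is named, an energy here is an electronic energy at ωB97M-V/def2-TZVP on geometries from B3LYP-D3(BJ)/def2-SVP in the gas phase, and a barrier is counted from the reactant at its lowest located minimum. Comparing the two ends of the step, the calculation has a reaction energy in electronic energy between the separate, relaxed molecules of the two sides at ωB97M-V/def2-TZVP//B3LYP-D3(BJ)/def2-SVP in the gas phase that comes to 0.4 kcal/mol.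

Continuum models come next. Going from the gas phase to the SMD (solvation model based on density) continuum model of acetonitrile at B3LYP-D3(BJ)/def2-SVP, in electronic energy, moves the barrier, counted from the reactant at its lowest located minimum, by 0.7 kcal/mol, which counts as about the same. Going from the gas phase to the SMD (solvation model based on density) continuum model of toluene at B3LYP-D3(BJ)/def2-SVP, in electronic energy, moves the barrier, counted from the reactant at its lowest located minimum, by 0.8 kcal/mol, which counts as about the same.

How high is the climb, then, method by method? On the geometries optimised at B3LYP-D3(BJ)/def2-SVP, the saddle point's and those of the minima on both sides, the barrier in electronic energy above the reactant at its lowest located minimum in the gas phase comes to 33.6 kcal/mol at B3LYP-D3(BJ)/def2-SVP, 32.9 kcal/mol at B3LYP-D3(BJ)/def2-TZVP, 38.2 kcal/mol at M06-2X/6-31G(d), 38.7 kcal/mol at ωB97X-D/6-311+G(d,p) and 38.5 kcal/mol at ωB97M-V/def2-TZVP. The blind forecast of 33.0 kcal/mol for the barrier in electronic energy above the reactant at its lowest located minimum at ωB97M-V/def2-TZVP//B3LYP-D3(BJ)/def2-SVP in the gas phase lies 5.5 kcal/mol under the calculated value.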